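`CC(C)(C)O[C:4](=[CH2:7])[CH2:3][Se@@:6](C)=[O:2]>>CC(C)(C)O[C:4]([CH2:7][O:2][Se:6]C)=[CH2:3]`

`CC(C)(C)OC(=O)[C:4](=[CH2:7])[CH2:3][Se@@:6](C)=[O:2]>>CC(C)(C)OC(=O)[C:4]([CH2:7][O:2][Se:6]C)=[CH2:3]`

Taken from left to right as drawn, each of the two reactions is a [2,3]-sigmatropic rearrangement of an allylic sulfoxide or selenoxide (the Mislow-Evans type).

Single change between the two structures: the group on C4. It is a tert-butoxy group in the tert-butoxy member, bound through its oxygen, and a tert-butoxycarbonyl group in the tert-butoxycarbonyl member, bound through its carbonyl carbon. Left-hand side, in each member: a selenoxide in which Se6 carries a methyl group and O2, Se6 is joined to C3, and C3 is joined to C4, which is double-bonded to the terminal methylene C7. Right-hand side: an open chain in which C7 carries O2, O2 carries Se6, and Se6 carries the methyl group, with C3 as the terminal methylene on C4. The bond changes are the same in both members. C7-O2 forms, a bond the left-hand side lacks. C3-Se6 breaks and is gone on the right-hand side. C4-C3 rises to a double bond. C7-C4 drops to a single bond, and Se6-O2 drops to a single bond. Note for later: the varied group sits on C4 on each side, directly on an atom whose bonds change. C4 stands next to C3 and C7, the carbons that carry the lost bond and the new one. Se6 and O2 lie further off from the group.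

Both reaction energies are defined alike: the difference between the reactant and the product, each at its lowest located minimum, with the left-hand side subtracted; the level B3LYP-D3(BJ)/def2-SVP and electronic energy are common to the four reaction energies; the four numbers rest on the structures optimised in the gas phase; lower means further towards the negative; at 1.0 kcal/mol or less apart, two reaction energies are too close to call.

For the reaction energy in the gas phase the calculation returns -16.8 kcal/mol for the tert-butoxy member and -15.6 kcal/mol for the tert-butoxycarbonyl member, so that the tert-butoxy member lies 1.2 kcal/mol lower.

The tert-butoxy member has a reaction energy of -12.1 kcal/mol in a conductor-like polarizable continuum model of acetonitrile, the tert-butoxycarbonyl member one of -12.0 kcal/mol: a difference of 0.1 kcal/mol, too close to call.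

The difference, the tert-butoxycarbonyl member's reaction energy less the tert-butoxy member's, is itself a reaction energy: that of a formal exchange, the tert-butoxycarbonyl member's reaction run forwards and the tert-butoxy member's run backwards.

On going from the gas phase to the conductor-like model of acetonitrile the reaction energy of the tert-butoxy member shifts by +4.7 kcal/mol, the one of the tert-butoxycarbonyl member by +3.6 kcal/mol; that takes the difference from +1.2 kcal/mol to +0.1 kcal/mol: a change of 1.1 kcal/mol.

In this class, where 66 pairs of 59 reactions are counted, by size, reaction energies shift by 4.7 kcal/mol in the median and differences change by 0.5 kcal/mol; eight in ten differences change by no more than 1.0 kcal/mol; a lower member is named in the gas phase in 39 pairs; in the conductor-like model of acetonitrile that member stays lower in 26, gives way in none, and the call is too close in 13; the pairs counted for the class include this pair.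

For one more pair from the class, no correction is applied: the difference in the gas phase is taken over in the conductor-like model of acetonitrile, and eight times out of ten that misses by 1.0 kcal/mol or less; the ranking is kept in 26 of 39 ranked pairs; one reaction energy alone shifts by 4.7 kcal/mol in the median, at least double the 0.5 kcal/mol of a difference; whether the continuum model is right in itself, these counts do not say.

Held against that rule, this pair's difference changes by 1.1 kcal/mol, outside the rule's 1.0 kcal/mol; the ranking that can be given in the gas phase, with the tert-butoxy member lower, is too close to call in the conductor-like model of acetonitrile.

How often such an estimate holds was counted on some computed cases of the class; for further cases it may hold less often.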